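Two ways of joining the same atoms, and two shapes of transition state for each: how high is each of the four barriers when `C=C(C)C(=C)F` adds across the carbon-oxygen double bond of `O=CC1CC1`?

With its labels the diene reads `C[C:3](=[CH2:5])[C:7](F)=[CH2:2]`. It has two methylene ends: C2, on the fluorine-bearing C7, and C5, on the methyl-bearing C3. The aldehyde reads `C1CC1[CH:4]=[O:9]`, with the cyclopropyl group on C4. Whichever way the atoms join, C3-C7 rises to a double bond, C2-C7 drops to a single bond, C3-C5 drops to a single bond and C4-O9 drops to a single bond. At the transition state of every path the reacting atoms form a ring of six atoms.

The fork lies in the two new bonds. Path 3 and path 4 join C4 to C2 and O9 to C5, giving `C[C:3]1=[C:7](F)[CH2:2][C@H:4](C2CC2)[O:9][CH2:5]1` and `C[C:3]1=[C:7](F)[CH2:2][C@@H:4](C2CC2)[O:9][CH2:5]1`. Path 1 and path 2 join C4 to C5 and O9 to C2, giving `C[C:3]1=[C:7](F)[CH2:2][O:9][C@@H:4](C2CC2)[CH2:5]1` and `C[C:3]1=[C:7](F)[CH2:2][O:9][C@H:4](C2CC2)[CH2:5]1`. Within each pair the products are drawn as mirror images, but the hand is arbitrary: each path gives both enantiomers. Each pair then divides by name: path 3 and path 1 are endo, path 4 and path 2 exo. Two questions stand open. What barrier does each path have, and do the paths part by their direction of joining or by endo against exo?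

For the transition states, by bond order is meant the Wiberg bond order in the IAO basis, at B3LYP-D3(BJ)/def2-SVP. How far have the new bonds come? In the optimised structures, where C4 meets C2, C2-C4 has made 50% of its change in bond order at the transition state of path 3 and C5-O9 has made 36% of its change in bond order. For the exo partner, C2-C4 has made 49% of its change in bond order at the transition state of path 4 and C5-O9 has made 37% of its change in bond order. Where C4 meets C5, C5-C4 has made 51% of its change in bond order at the transition state of path 1 and C2-O9 has made 36% of its change in bond order. Put as a fact of that structure, at the transition state of path 1, C2-O9 is less advanced than C5-C4. For its exo partner, C5-C4 has made 49% of its change in bond order at the transition state of path 2 and C2-O9 has made 37% of its change in bond order.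

Now the heights of these saddle points. For the energies, barriers are counted from the separated molecules; unless something else is named they are given in electronic energy, in the gas phase, at ωB97M-V/def2-TZVP//B3LYP-D3(BJ)/def2-SVP. In the calculation, in rising order of the barrier in electronic energy above the separated molecules at ωB97M-V/def2-TZVP//B3LYP-D3(BJ)/def2-SVP in the gas phase: path 3, 27.9 kcal/mol; path 4, 29.3 kcal/mol; path 1, 30.5 kcal/mol; path 2, 32.0 kcal/mol. Within the pair that joins C4 to C2, the barrier in electronic energy above the separated molecules at ωB97M-V/def2-TZVP//B3LYP-D3(BJ)/def2-SVP in the gas phase of path 4 lies 1.4 kcal/mol above that of path 3. Path 3 is favoured over path 4, of the paths computed. Across the fork, with endo set against endo, the barrier in electronic energy above the separated molecules at ωB97M-V/def2-TZVP//B3LYP-D3(BJ)/def2-SVP in the gas phase of path 3 lies 2.6 kcal/mol below that of path 1. The four values span a range of 4.1 kcal/mol between the lowest and the highest value of the barrier in electronic energy above the separated molecules at ωB97M-V/def2-TZVP//B3LYP-D3(BJ)/def2-SVP in the gas phase in the series.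

What of the transition states themselves? As for their place on the path, the transition state is central in all four paths. The two endo structures show a synchronicity of 0.84 at the transition state of path 3 and a synchronicity of 0.82 at the transition state of path 1. The two exo structures show a synchronicity of 0.86 at the transition state of path 4 and a synchronicity of 0.86 at the transition state of path 2.

That leaves the products. On the product side of the calculation, in rising order of the reaction energy in electronic energy between the separate, relaxed molecules of the two sides at ωB97M-V/def2-TZVP//B3LYP-D3(BJ)/def2-SVP in the gas phase: path 3, -25.0 kcal/mol, and path 4, -25.0 kcal/mol, about the same; path 1, -23.6 kcal/mol, and path 2, -23.6 kcal/mol, about the same. Does the reaction energy go along with the barrier here?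

Among the four paths, in every pair that differs in both, the lower barrier in electronic energy above the separated molecules at ωB97M-V/def2-TZVP//B3LYP-D3(BJ)/def2-SVP in the gas phase goes with the lower reaction energy between the separate, relaxed molecules of the two sides; in two further pairs the barrier differs though the reaction energy does not.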